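Start at the two ends of the open chain on the left, which you can read straight off the drawing: `[H]/[N:7]=[CH:1]/N=N\[C:6](=O)[NH2:3]>>O=[C:6]1N=N[CH:1]([NH2:3])[NH:7]1`. A class means here the same pattern of bonds that form, break or change their order, between the same elements; its members are steps of two public data sets, computed anew.

At one end you have an imine: C1 carries one hydrogen and is double-bonded to N7, and N7 carries one hydrogen of its own. At the other end you have an amide: C6 carries the carbonyl oxygen and the amino nitrogen N3, which bears two hydrogens. What joins the two ends? A nitrogen-nitrogen double bond, an azo link, with one of its nitrogens on C1 and the other on C6. Neither azo nitrogen carries a label, and the link stays as drawn on both sides of the arrow.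

Which bonds change? Four of them, all among the labelled atoms C1, N3, C6 and N7. The bond C1-N3 forms, and this puts the amino nitrogen on the imine carbon. The bond C6-N3 breaks, and the carbonyl carbon loses that same nitrogen. The bond N7-C6 forms, a new link from the imine nitrogen to the carbonyl carbon. The bond C1-N7 drops to a single bond.

What do the reacting atoms make at the saddle point? A ring of four atoms, running C1, N3, C6, N7.

And the product? It is a five-membered ring, closed by the new N7-C6 bond and holding the azo link. C1 now bears the amino group beside its hydrogen, and C6 bears the carbonyl oxygen.

Gas phase, electronic energies, barriers from the minimum at the reactant end of the path; the geometries come from B3LYP-D3(BJ)/def2-SVP. From M06-2X/def2-TZVP to ωB97M-V/def2-TZVP this step's barrier goes from 49.5 kcal/mol to 47.6 kcal/mol: by -1.9 kcal/mol. The 101 steps of its class computed alike show -0.8 kcal/mol in the median for that change, eight of ten between -1.9 kcal/mol and +0.4 kcal/mol: this step lies at the lower edge of that span. What to allow for on a next step of this class computed alike: 1.2 kcal/mol around the barrier at M06-2X/def2-TZVP with the class's median added, as in eight of ten or more of these steps. For this step too the sum came within the allowance: 48.7 kcal/mol, 1.1 kcal/mol from its barrier at ωB97M-V/def2-TZVP; without the median added the miss is 1.9 kcal/mol; this step is itself among the 101 steps counted.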